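`CC(=O)CC[S:2]C.C[C:8](=[O:3])[O:9][OH:1]`

What happens, bond by bond, when this sulfide meets this peracid?

Start with what is drawn. S2 carries a methyl group and a chain of two methylene carbons leading to a ketone group. In the peracid, O1 carries H1 and is joined to O9; O9 sits on C8, and C8 carries a methyl group and the double-bonded O3. The reaction as drawn is `CC(=O)CC[S:2]C.C[C:8](=[O:3])[O:9][OH:1]>>CC(=O)CC[S@:2](C)=[O:1].C[C:8]([OH:3])=[O:9]`. As drawn, from left to right, this step is an oxidation of a sulfide or thiophene at sulfur by a peracid. The barrier is computed for the neutral sulfide and the neutral peracid in the gas phase, so it gives no rate, and this step alone does not show how a sulfide compares with its sulfoxide. Reading the two sides, S2-O1 forms, H1-O3 forms, O1-H1 breaks and O1-O9 breaks.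

From these structures alone a forecaster expected the following. The forecaster pictured one continuous motion through a single transition state: the sulfur lone pair would attack O1, O1-O9 would break, and H1 would move from O1 to O3. It expected S2-O1 to form before H1-O3, with the hydrogen following as electron density shifted toward O3. The forecaster reasoned that a weak peroxide bond would give way to a strong sulfur-oxygen bond and a normal oxygen-hydrogen bond, so the transition state should be early. The forecaster judged that the ketone group would pull only mildly on S2. It thought that the methyl group on C8 would make the peracid a somewhat less electrophilic oxidant. On these two points the forecaster based the barrier it expected.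

Now the path. Unless something else is named, barriers are counted from the complex of the two partners and given in electronic energy, in the gas phase, at B3LYP-D3(BJ)/def2-SVP. Bond orders are Wiberg bond orders in the IAO basis. Where does the transition state lie? The transition state is reached at 29% of the stretch of the path in which the bonds change. Look there at S2-O1, O1-O9 and the two bonds to H1. 29% of the way along the stretch of the path in which the bonds change, the electronic energy at B3LYP-D3(BJ)/def2-SVP in the gas phase lies 12.1 kcal/mol above the complex of the two partners; S2-O1 measures 2.25 Å (bond order 0.39), H1-O3 measures 1.73 Å (0.11), O1-H1 measures 0.99 Å (0.75), O1-O9 measures 1.77 Å (0.56).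

Next, the height of that climb. For the climb to the transition state, the calculation gives a 19.7 kcal/mol barrier at ωB97M-V/def2-TZVP//B3LYP-D3(BJ)/def2-SVP in the gas phase, in electronic energy, above the complex of the two partners. The path's own profile carries a 12.1 kcal/mol barrier at B3LYP-D3(BJ)/def2-SVP in the gas phase, in electronic energy, above the complex of the two partners. The blind forecast of 16.0 kcal/mol for the barrier in electronic energy above the complex of the two partners at B3LYP-D3(BJ)/def2-SVP in the gas phase proved 3.9 kcal/mol too high.

And how far have the bonds come at that point? The blind forecast that the transition state would be early holds: early or late is judged here by the bond orders: on average the four forming and breaking bonds have come 22% of their way at the transition state (early under 40%, late over 60%), which makes it early; the place on the way, in per cent of the stretch, is a second measure.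

Do the bonds change together or one after the other? The blind forecast that the path would run in one stage holds: along the path the bonds change in one stage. Now take S2-O1 and H1-O3. The forecast that S2-O1 would change before H1-O3 along the path holds: along the path S2-O1 changes before H1-O3. S2-O1 is half changed at 47% of the stretch of the path in which the bonds change, and H1-O3 is half changed at 88% of that stretch. O1-O9 is half changed at 36% of that stretch, and along the path H1-O3 lags behind O1-O9. For the two bonds to H1, along the path H1-O3 and O1-H1 change together.

Now turn to H1 and to O3. 99% of the way along the stretch of the path in which the bonds change, the electronic energy at B3LYP-D3(BJ)/def2-SVP in the gas phase lies 21.8 kcal/mol below the complex of the two partners; S2-O1 measures 1.60 Å (bond order 1.08), H1-O3 measures 1.09 Å (0.62), O1-H1 measures 1.49 Å (0.23), O1-O9 measures 2.38 Å (0.02). The point at 99% of that stretch is not the path's end: its energy stands 19.2 kcal/mol above the minimum at the product end of the path. The step as a whole has a reaction energy of -41.0 kcal/mol at B3LYP-D3(BJ)/def2-SVP in the gas phase, in electronic energy, between the minima at the two ends of the path. A basis as small as def2-SVP describes oxidised sulfur poorly. For steps of this kind the more reliable ωB97M-V/def2-TZVP puts the reaction energy about 10 kcal/mol lower than B3LYP-D3(BJ)/def2-SVP does, which would make it about -51 kcal/mol for this step.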